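`C[C:7]#[N+:5][CH-:4][C:2](Oc1ccccc1)=[CH2:3]>>C[C:7]1=[N:5][CH:4]=[C:2](Oc2ccccc2)[CH2:3]1`

`C[C:7]#[N+:5][CH-:4][C:2](C1CCCC1)=[CH2:3]>>C[C:7]1=[N:5][CH:4]=[C:2](C2CCCC2)[CH2:3]1`

The two reactions drawn here belong to one class: read from left to right, each is a 1,5-electrocyclisation of a C-vinyl nitrile ylide.

The phenoxy member carries a phenoxy group on C2 where the cyclopentyl member carries a cyclopentyl group, and that is the single change between the two structures. In both members the reactant is an open chain running C7, N5, C4, C2, C3. A methyl group stands on C7, and C7 is triply bonded to N5, which bears the formal positive charge. C4 is a carbon with one hydrogen and bears the formal negative charge, and C2-C3 is a double bond ending in the methylene carbon C3. The one bond that forms is C7-C3, which joins the two ends of the chain. No bond breaks. C2-C3 drops to a single bond, C4-C2 rises to a double bond, and C7-N5 is drawn double in the product. The group that differs is bonded to C2, through oxygen in the phenoxy member and through a ring carbon in the cyclopentyl member. C2 is no end of the new bond, and it stands next to C3, which is. The products are neutral five-membered rings of four carbons and one nitrogen, with the methyl group on C7 and a methylene at C3.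

All barriers here come from one level, B3LYP-D3(BJ)/def2-SVP, in the gas phase; one set of geometries, from B3LYP-D3(BJ)/def2-SVP, serves both kinds of energy, and the harmonic frequencies come from there too; which barrier is the lower is said only for gaps over 1.0 kcal/mol; the two barriers have one kind of zero: the reactant at its lowest located minimum; for the free energies every molecule counts as an ideal gas at 1 atm and 298.15 K.

The phenoxy member's barrier stands at 13.6 kcal/mol and the cyclopentyl member's at 14.2 kcal/mol in electronic energy, a gap of 0.6 kcal/mol: too close to call.

In free energy, the phenoxy member has a barrier of 15.0 kcal/mol and the cyclopentyl member one of 13.8 kcal/mol: the cyclopentyl member has the lower one, by 1.2 kcal/mol.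

The barriers move by +1.4 kcal/mol for the phenoxy member and by -0.4 kcal/mol for the cyclopentyl member between electronic energy and free energy; taken as the cyclopentyl member's barrier less the phenoxy member's, the gap is +0.6 kcal/mol in electronic energy and -1.2 kcal/mol in free energy, a move of 1.8 kcal/mol.

Over 112 counted pairs, made of 98 reactions of this class, a single barrier moves by a median of 0.8 kcal/mol, the gap of a pair by a median of 0.4 kcal/mol, signs left aside; eight of ten gaps keep within 1.1 kcal/mol; where the gap is called in electronic energy, in 57 pairs, the order holds in free energy in 43, turns in 1 and is too close to call in 13; this pair is among those counted.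

Turning to a further pair of the class, the gap in free energy is estimated as the gap in electronic energy, plus or minus 1.1 kcal/mol in eight cases of ten; a single barrier is another matter: its median move, 0.8 kcal/mol, is at least twice the gap's, 0.4 kcal/mol; these numbers leave aside how near the harmonic treatment comes to the truth.

This pair's own move of the gap, 1.8 kcal/mol, lies beyond the 1.1 kcal/mol of eight in ten; and an order that cannot be called in electronic energy is called in free energy: the lower barrier is the cyclopentyl member's.

How often such an estimate holds was counted on some computed cases of the class; for further cases it may hold less often.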